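`CC[CH:4](CC)[CH2:8][S@+:5](C)[CH2-:7]`

The sulfur atom S5 of the reactant carries a formal positive charge and three carbon substituents: a methyl group, the carbon C7 with a formal negative charge, and the methylene carbon C8. C8 is bonded to C4, and C4 bears two ethyl groups and the hydrogen H4. Counted along the bonds, the chain from C7 to H4 runs through S5, C8 and C4, and these five atoms are the reacting centres. The step as drawn is `CC[CH:4](CC)[CH2:8][S@+:5](C)[CH2-:7]>>C[S:5][CH3:7].CC[C:4](CC)=[CH2:8]`. The step drawn here, read from left to right, is an alpha',beta elimination of a free sulfonium ylide over five centres, the ylide carbon taking the beta hydrogen, giving an alkene and a sulfide.

On the drawn structures, H4-C7 forms, while H4-C4 and C8-S5 break. C4-C8 rises to a double bond. The products are the sulfide `CSC` and the alkene `C=C(CC)CC`.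

From these structures the ylide carbon C7 would be expected to act as an internal base toward H4. The forecaster reasoned that the sulfur next to it should temper that basicity somewhat. The forecaster judged the sulfonium group to be a good leaving group. The forecaster thought the two ethyl groups on C4 should stabilize the developing double bond. The forecaster reasoned that a reactant with separated charges should sit high in energy and that a strongly downhill reaction should keep the barrier in check. The forecaster expected the hydrogen transfer to run ahead of the carbon-sulfur cleavage. The forecaster pictured H4 pulled substantially toward C7 and the carbon-sulfur bond stretched by a smaller fractional advance.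

How long are the reacting bonds at the saddle point? The two bonds that have to break begin from H4-C4 measuring 1.11 Å at the reactant end of the path and C8-S5 measuring 1.90 Å. The optimised saddle point has H4-C7 at 1.69 Å and H4-C4 at 1.22 Å and C8-S5 at 2.34 Å at the transition state. The forecast of 1.40 Å for H4-C7 is 0.29 Å shorter than the calculated value. The forecast of 2.25 Å for C8-S5 is 0.09 Å shorter than the calculated value and counts as a hit.

Charges are IAO charges and bond orders are Wiberg bond orders in the IAO basis, at B3LYP-D3(BJ)/def2-SVP. How far has each bond come by then? H4-C7 has made 28% of its change in bond order at the transition state, and H4-C4 has made 29% of its change in bond order. For the carbon-sulfur bond, C8-S5 has made 45% of its change in bond order. Between C4 and C8 the structure has a C4-C8 bond order of 1.23. Now the sequence of the bonds. The blind forecast that H4-C7 would be further along than C8-S5 at the transition state does not hold: C8-S5 is further along than H4-C7 at the transition state. The three forming and breaking bonds have made 34% of their change in bond order on average at the transition state, and this is an early transition state.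

What moves across the saddle point? The structure has a single imaginary frequency of 414i cm-1. Of the stretching of the three forming and breaking bonds in the imaginary mode, H4-C7 makes up 69%.

What remains is the height of the step. The setting, unless another is named: enthalpy, ωB97M-V/def2-TZVP//B3LYP-D3(BJ)/def2-SVP, the gas phase, with a barrier measured from the reactant at its lowest located minimum. The climb to the saddle point comes out as a barrier of 17.2 kcal/mol above the reactant at its lowest located minimum, in enthalpy at ωB97M-V/def2-TZVP//B3LYP-D3(BJ)/def2-SVP in the gas phase. The blind forecast of 23.0 kcal/mol for the barrier in enthalpy above the reactant at its lowest located minimum at ωB97M-V/def2-TZVP//B3LYP-D3(BJ)/def2-SVP in the gas phase lies 5.8 kcal/mol over the calculated value. The step closes with a reaction energy that comes to -31.0 kcal/mol between the separate, relaxed molecules of the two sides, in enthalpy at ωB97M-V/def2-TZVP//B3LYP-D3(BJ)/def2-SVP in the gas phase.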